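`C[B:9](C)[O:7][C:6](c1ccoc1)=[CH2:3].C[CH:8]=[O:1]`

The ring in which the bonds change has six atoms: C3, C6, O7, B9, O1 and C8. The step as drawn is `C[B:9](C)[O:7][C:6](c1ccoc1)=[CH2:3].C[CH:8]=[O:1]>>C[B:9](C)[O:1][C@H:8](C)[CH2:3][C:6](c1ccoc1)=[O:7]`. As drawn, from left to right, this step is an aldol addition of a boron enolate to an aldehyde over a ring of six in which boron passes from the enolate's oxygen to the aldehyde's. On the left stand two molecules. The boron enolate `[CH2:3]=[C:6]([O:7][B:9](C)C)c1ccoc1` carries its boron atom B9, with two methyl groups on it, on the oxygen O7. A furan ring sits on C6, and C3 is the methylene end of the enolate's carbon-carbon double bond. The aldehyde `C[CH:8]=[O:1]` has a methyl group on its carbonyl carbon C8, and O1 is its oxygen. On the right stands one molecule, `C[B:9](C)[O:1][C@H:8](C)[CH2:3][C:6](=[O:7])c1ccoc1`. Two bonds are new on this side: C3-C8, which links the two carbon frames, and B9-O1, which puts the dimethylboron group on the former aldehyde oxygen. One bond is gone: O7-B9. C6-O7 rises to a double bond, and C6 is now a ketone carbon. C3-C6 drops to a single bond, and C3 is a methylene group between C6 and C8. O1-C8 drops to a single bond. C8 now carries its hydrogen, the methyl group, C3 and O1, four different groups, and the drawing gives it one fixed handedness. The geometries, the harmonic frequencies and the energies all come from one level, B3LYP-D3(BJ)/def2-SVP in the gas phase; in this class two molecules become one; for both reaction energies the reactant side's energy is taken off the product side's: a difference between the separate, relaxed molecules of the two sides. The electronic reaction energy of this step, -31.2 kcal/mol, becomes -27.0 kcal/mol with zero-point energy: the correction amounts to +4.2 kcal/mol. The correction is a change in zero-point energy, the energy that every vibration keeps even at absolute zero: where two molecules join, part of their translation and rotation turns into new vibrations, which add to the product side's zero-point energy. Taking every class together, over 30,156 computed steps in which two molecules become one, none larger than 28 non-hydrogen atoms, +4.5 kcal/mol is the median correction, and from +3.4 kcal/mol to +5.6 kcal/mol lie four in five; so the rule by the count of molecules reads, for a step of no known class: its electronic reaction energy plus 4.5 kcal/mol, with 1.1 kcal/mol as the margin. That count is mostly of cycloadditions, though, and a whole class of any kind can lie outside its margin. In this class by itself 70 steps are counted: a median correction of +4.2 kcal/mol, with four in five from +3.3 kcal/mol to +4.8 kcal/mol; this step's own correction lies inside that range. The class's own rule puts the reaction energy with zero-point energy of a further step of the class at its electronic reaction energy plus 4.2 kcal/mol, margin 0.9 kcal/mol, that range's farthest reach from its median, which covers at least four in five of the counted steps; a margin here is on the correction alone, not on the reaction energy's own accuracy. Here the rule by the count of molecules yields -26.7 kcal/mol and the calculation -27.0 kcal/mol: a gap of 0.3 kcal/mol, inside that rule's margin of 1.1 kcal/mol. With the class's median, -31.2 kcal/mol plus 4.2 kcal/mol, the estimate for this step, -27.0 kcal/mol, meets the computed value to the tenth; on this step the class's rule is the closer of the two.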